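In `O=c1o[cH:5][cH:2][cH:4][c:8]1C(F)(F)F.CS[C:1]#[CH:9]>>CS[C:1]1=[CH:9][C@:8]2(C(F)(F)F)C(=O)O[C@H:5]1[CH:2]=[CH:4]2` the trifluoromethyl group sits directly on C8, a reacting atom of the ring, and the methylthio group sits directly on C1, a reacting atom of the alkyne. The step drawn here, read from left to right, is a Diels-Alder reaction of a 2-pyrone with an alkyne. The pyrone `O=c1o[cH:5][cH:2][cH:4][c:8]1C(F)(F)F` is a six-membered ring of five carbons and one oxygen, with the carbonyl carbon between that oxygen and C8. The other reacting end of the ring, C5, carries one hydrogen and is bonded to the ring oxygen. Between the two ends stand C4 and C2, each with one hydrogen; C4 is bonded to C8, and C2 to C5. The alkyne `[CH:9]#[C:1]SC` has sulfur on C1 and one hydrogen on C9. Two bonds form: C8-C9 joins the trifluoromethyl-bearing ring carbon to the hydrogen-bearing alkyne carbon, and C5-C1 joins the oxygen-bearing ring carbon to the sulfur-bearing alkyne carbon. The ring as drawn has double bonds at C8-C4 and C2-C5; each drops to a single bond, and C4-C2 rises to a double bond. C9-C1 changes from a triple bond to a double bond. The product `CS[C:1]1=[CH:9][C@@:8]2(C(F)(F)F)[CH:4]=[CH:2][C@@H:5]1OC2=O` has a new six-membered ring of carbons, C8, C9, C1, C5, C2 and C4, and the carbonyl carbon and the oxygen form a two-atom bridge between C8 and C5. The structures are the gas-phase ones throughout, and a solvent model is laid on them in single-point calculations; every barrier here is an electronic energy at B3LYP-D3(BJ)/def2-SVP; every barrier is taken from the separated molecules. For this step the calculation gives a barrier of 15.2 kcal/mol in the gas phase and of 16.5 kcal/mol in a conductor-like polarizable continuum model of toluene, and the shift is +1.3 kcal/mol. Taking the 389 counted steps of the class together, the shift of the barrier has +0.7 kcal/mol as its median and +0.3 kcal/mol to +1.2 kcal/mol as the span of eight in ten; this step is one of the counted; it lies above that span. When a further step of the class is taken up, its barrier in the gas phase plus 0.7 kcal/mol stands for the one in the conductor-like model of toluene; the margin that goes with the estimate is 0.5 kcal/mol (so far does the span reach from its median); the margin speaks of the shift alone and leaves open whether the continuum model is right; the margin of this class is larger than half of its median shift (0.5 kcal/mol against 0.7 kcal/mol): in eight of ten counted steps the barrier shifts the same way, by +0.3 kcal/mol at one end and +1.2 kcal/mol at the other. With this step's own numbers the rule reads 15.2 kcal/mol plus 0.7 kcal/mol, or 15.9 kcal/mol, and the calculation in the conductor-like model of toluene has 16.5 kcal/mol; the two lie 0.6 kcal/mol apart, outside the margin; with nothing added the gap would be 1.3 kcal/mol.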